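Picture what the forecaster had in front of it: two drawn molecules, the list of bonds that change, and the question. What did it lack? Every number of the calculation. Here is the reaction as drawn: `CC(=O)[CH:4]=[N+:7]=[N-:9].C[C:2]([N+](=O)[O-])=[CH2:1]>>CC(=O)[C@@H:4]1[N:7]=[N:9][C@@:2](C)([N+](=O)[O-])[CH2:1]1`. For names, partner A is `CC(=O)[CH:4]=[N+:7]=[N-:9]`, which bears C4, N7 and N9, and partner B is `[CH2:1]=[C:2](C)[N+](=O)[O-]`, which bears C1 and C2. Read the drawing with me. C4 bears the acetyl group, C2 bears the nitro group and a methyl group, and C1 is a plain methylene end. C4-C1 forms and N9-C2 forms, and the product holds a ring of five atoms.

How did the forecaster get from there to its guesses? The forecaster reasoned that C4 would be the nucleophilic end of its molecule and that C1 would be the electrophilic end of the alkene. It expected the carbon-carbon contact to be the shorter of the two at the saddle point. The nitrogen end should close onto a carbon that already carries two groups, and the forecaster thought that this contact would stay long. On the barrier, the forecaster argued that the acetyl group would pull density away from C4 and would make the molecule sluggish. It expected the methyl group on C2 to add to the cost as well. With the ring closure expected to finish only beyond the top, the forecaster pictured a transition state that would come early.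

Now to the calculation, beginning with geometry. The reacting atoms form a ring of five atoms at the saddle point, with the acetyl carbonyl group s-cis to the C4-N7 double bond, and the path has a single stage. How long is the carbon-carbon contact there? The optimised structure has C4-C1 at 2.11 Å at the transition state. On that distance, the forecast of 2.20 Å for C4-C1 came out 0.09 Å too long, which counts as a hit. And the nitrogen end? The same structure shows N9-C2 at 2.30 Å. The forecast of 2.60 Å for N9-C2 came out 0.30 Å too long.

Lengths are one view; bond orders are another. A word on terms: by bond order is meant the Wiberg bond order in the IAO basis, by charge the IAO charge, at B3LYP-D3(BJ)/def2-SVP. In those terms C4-C1 has made 44% of its change in bond order at the transition state, and N9-C2 has made 28% of its change in bond order. Across both, the two forming bonds have made 36% of their change in bond order on average. Where on the path does that place the saddle point? The blind forecast that the transition state would be early holds: the transition state is early.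

You also want to know what passes between the two molecules. In the computed charges, partner A has given up 0.15 e of charge at the transition state.

That leaves the height of the climb, and you need a convention before any energy: unless something else is named, an energy here is an electronic energy at ωB97M-V/def2-TZVP on geometries from B3LYP-D3(BJ)/def2-SVP in the gas phase, and a barrier is counted from the separated molecules. How far do the methods spread? You can see it in one line: the barrier in electronic energy above the separated molecules in the gas phase, always with the saddle point and the minima on both sides as optimised at B3LYP-D3(BJ)/def2-SVP, comes to 11.1 kcal/mol at B3LYP-D3(BJ)/def2-SVP, 14.0 kcal/mol at B3LYP-D3(BJ)/def2-TZVP, 12.3 kcal/mol at M06-2X/6-31G(d), 14.7 kcal/mol at ωB97X-D/6-311+G(d,p) and 15.0 kcal/mol at ωB97M-V/def2-TZVP. As for that last value, the blind forecast of 13.0 kcal/mol for the barrier in electronic energy above the separated molecules at ωB97M-V/def2-TZVP//B3LYP-D3(BJ)/def2-SVP in the gas phase came out 2.0 kcal/mol too low, which counts as a hit.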